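Note to self on one step, one molecule in and one molecule out. Groups on the drawing, `N/[C:9](O)=[C:3](\N)N[CH:6]=O>>N[C@@H:9](O)[C@:3]1(N)N[C:6]1=O`: C9 and C3 are the two ends of a carbon-carbon double bond, and C6 is a formyl carbon on a nitrogen that is bonded to C3. The steps classed with this one are steps that start from one molecule, taken from a public data set and computed anew; they share one pattern of bonds with it: a carbon-carbon bond forms, a carbon-hydrogen bond forms, a carbon-hydrogen bond breaks and a carbon-carbon double bond becomes a single bond. The sorting looks at the changing bonds and at which of them share an atom, at nothing beyond in the molecule; the members hold up to 9 non-hydrogen atoms. Now this step itself. C9 carries an amino group and a hydroxyl group beside its double bond. C3 carries a second amino group and the amide nitrogen, which bears one hydrogen and links C3 to C6. C6 carries the carbonyl oxygen and H6. The reactant has no ring. C6-H6 breaks and C9-H6 forms: H6 passes from the formyl carbon to the carbon with the hydroxyl group. C3-C6 forms, joining the formyl carbon to the carbon that holds its nitrogen. C9-C3 drops to a single bond. At the saddle point the reacting atoms C9, C3, C6 and H6 form a ring of four atoms. New in the product `N[C@@H:9](O)[C@:3]1(N)N[C:6]1=O` is a ring of three atoms, made of C3, C6 and the amide nitrogen. C6 is now a ring carbonyl carbon with no hydrogen, C3 a ring carbon bearing the amino group and C9, and C9 a saturated carbon bearing H6. Both C9 and C3 are drawn as stereocentres. Both barriers count from the minimum at the reactant end of the path, at B3LYP-D3(BJ)/def2-SVP in the gas phase, with geometries and harmonic frequencies of that level; in this class one molecule passes through the saddle point. A barrier with zero-point energy is the electronic barrier plus the change in the energy that vibrations retain at absolute zero. This step's barrier goes from 91.3 kcal/mol in electronic energy to 87.3 kcal/mol with zero-point energy: by -4.0 kcal/mol. 53 steps of the class are counted: their median correction is -3.5 kcal/mol, and four of five run from -4.1 kcal/mol to -2.7 kcal/mol; this step's correction lies inside that range. The rule to carry over: electronic barrier less 3.5 kcal/mol gives the barrier with zero-point energy, within 0.8 kcal/mol for at least four in five counted steps. The rule's answer for this step is 87.8 kcal/mol, the calculated barrier 87.3 kcal/mol; they part by 0.5 kcal/mol: inside the margin.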